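`N#C[c:6]1[cH:9][cH:5]o[cH:4]1.C1CC1[CH:1]=[O:2]`

Two bonds have to be made here, C5-C1 and C4-O2, and no bond drawn in the reactants has to be broken outright. C1-O2, the carbonyl bond of the aldehyde, drops to a single bond; C5-C9 and C6-C4, both in the furan ring, each drop to a single bond; and C9-C6 rises to a double bond. The two reactants are `N#C[c:6]1[cH:9][cH:5]o[cH:4]1` and `C1CC1[CH:1]=[O:2]`. The furan is a five-membered ring of four carbons and one oxygen, and C4 and C5 are the two carbons joined to that oxygen. Each of them bears one hydrogen. C6 stands next to C4 and carries the cyano group, so this group sits directly beside one reacting end of the ring. C9 stands next to C5 and bears one hydrogen. The aldehyde is cyclopropanecarbaldehyde: its carbonyl carbon C1 bears one hydrogen and the cyclopropyl group, and O2 is its carbonyl oxygen. The cyclopropyl group therefore stands directly on a reacting atom. At the transition state, C5, C1, O2, C4, C6 and C9 form a ring of six atoms, and the approach treated here is the exo one.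

The product, `N#C[C:6]1=[CH:9][C@H:5]2O[C@@H:4]1[O:2][C@@H:1]2C1CC1`, is a bridged bicycle with C4 and C5 as its bridgeheads. Three bridges join them: the oxygen of the original furan on its own, the pair C6 and C9, and the pair O2 and C1. The furan ring survives as a five-membered ring that holds one carbon-carbon double bond, between the two alkene carbons. The cyano group stays on C6, beside the bridgehead C4, and C9 keeps its hydrogen. The cyclopropyl group stays on C1, now a saturated carbon that is joined to O2 and to the bridgehead C5 and still bears its hydrogen. As drawn, C4, C5 and C1 are stereocentres.

This reaction's class has a card, which rests on 32 reactions of our own computing; each is, as drawn, a hetero-Diels-Alder reaction of a diene with a heterodienophile, and has a path that joins its two ends; all of them are computed here along the path that takes the exo approach, and pair a furan with an aliphatic aldehyde. A barrier counts from the separated molecules; all energies are electronic, at ωB97M-V/def2-TZVP//B3LYP-D3(BJ)/def2-SVP in the gas phase. On the card the middle eight tenths of the barriers run from 15.7 kcal/mol to 29.3 kcal/mol, around a median of 26.4 kcal/mol. How far such an estimate carries, the members show: left out in turn and given the median of the others, they are missed by 4.7 kcal/mol on the mean; for 38% of them the estimate lies within two kcal/mol. For this reaction the estimate, the median of the other members, is 26.3 kcal/mol. Calculated, the barrier is 29.3 kcal/mol. Against the card's middle eight tenths this barrier lies at the span's upper edge. At 3.0 kcal/mol too low, the estimate's miss is smaller than the card's mean error of 4.7 kcal/mol. At the saddle point, for C5-C1 the card's middle eight tenths run from 1.82 Å to 1.96 Å, the card's estimate is 1.86 Å, the calculated length 1.94 Å; for C4-O2 the card's middle eight tenths run from 1.90 Å to 2.10 Å, the card's estimate is 2.01 Å, the calculated length 1.90 Å. The saddle point is central, judged by how far the bond changes have come.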